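Which atoms make up the ring in which the bonds change? At the saddle point of `C[O:9][C@:6](N)(O)[C@H:7](C)[O:5]C>>C[O:9][C@H:7](C)[C@:6](N)(O)[O:5]C`, the reacting atoms C6, O9, C7 and O5 form a ring of four atoms. In this step, as in every member of its class, two carbon-oxygen bonds form and two carbon-oxygen bonds break; the members are steps that start from one molecule, all from two public data sets and recomputed here. Of a structure only the changing bonds, and which of them have an atom in common, decide on membership; 9 non-hydrogen atoms is the largest member's size.

What does the reactant carry at these atoms? It is a neutral open-chain molecule, and no atom in it bears a formal charge. The two reacting carbons, C6 and C7, are bonded to each other. C6 bears an amino group, a hydroxyl group and a methoxy group attached through O9. C7 bears a hydrogen, a methyl group and a methoxy group attached through O5. As drawn, each of the two carbons has four different substituents and is a stereocentre.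

Which bonds change, and between which labelled atoms? At O9, C6-O9 breaks and C7-O9 forms. At O5, C7-O5 breaks and C6-O5 forms.

What is new in the product? It is again an open-chain molecule, and its new bonds are C6-O5 and C7-O9. C6 now bears the methoxy group of O5 with its amino and hydroxyl groups, and C7 bears the methoxy group of O9 with its hydrogen and methyl group.

B3LYP-D3(BJ)/def2-SVP, gas phase, for energies, geometries and harmonic frequencies alike; in this class one molecule passes through the saddle point, and both barriers count from the minimum at the reactant end of the path. A barrier with zero-point energy is the electronic barrier plus the change in the energy that vibrations retain at absolute zero. In electronic energy the barrier is 76.0 kcal/mol, with zero-point energy 71.1 kcal/mol: this step's correction comes to -4.9 kcal/mol. Over 127 counted steps of the class: a median correction of -3.4 kcal/mol, -4.2 kcal/mol to -2.8 kcal/mol for four in five; this step's correction lies under that range. Taking 3.4 kcal/mol off the electronic barrier of each of these steps gave the one with zero-point energy to within 0.8 kcal/mol in at least four cases in five: the margin to keep. Checked on this step itself: 72.6 kcal/mol from the rule, 71.1 kcal/mol from the calculation, a distance of 1.5 kcal/mol, outside the margin.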